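The bonds to be made and broken are the matter of this reaction, drawn with labels on its reacting atoms: `FC(F)(F)[C:8]#[N+:1][O-:2].FC(F)[C:3](C(F)(F)F)=[O:9]>>FC(F)[C@@:3]1(C(F)(F)F)[O:2][N:1]=[C:8](C(F)(F)F)[O:9]1`. As drawn, from left to right, this step is a 1,3-dipolar cycloaddition of a nitrile oxide to a carbonyl group. C8-O9 and O2-C3 are the two new bonds on the product side. No bond is gone outright: the drawing removes multiple bonding. C8-N1 is a triple bond on the left and a double bond on the right, and O9-C3 drops to a single bond.

Two molecules stand on the left. One is the nitrile oxide `[O-:2][N+:1]#[C:8]C(F)(F)F`, a chain of O2, N1 and C8, with a formal negative charge on O2, a formal positive charge on N1 and a trifluoromethyl group on C8. The other is the ketone `[O:9]=[C:3](C(F)F)C(F)(F)F`, whose carbonyl carbon C3 carries a difluoromethyl group and a trifluoromethyl group and whose carbonyl oxygen is O9.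

One molecule stands on the right, `FC(F)[C@@:3]1(C(F)(F)F)[O:2][N:1]=[C:8](C(F)(F)F)[O:9]1`, and it has no formal charges. Its ring has five atoms, in the order C3, O2, N1, C8, O9, with O9 bonded back to C3. In this ring C8 is bonded to N1 and O9 and keeps its trifluoromethyl group outside the ring. C3 now carries four different substituents, O2, O9, the difluoromethyl group and the trifluoromethyl group, and the product is drawn with one configuration at that carbon.

A reaction energy is the difference between the separate, relaxed molecules of the two sides; all energies are electronic energies in the gas phase; both levels are run on one set of geometries, from B3LYP-D3(BJ)/def2-SVP. This step's reaction energy is -45.2 kcal/mol at M06-2X/def2-TZVP and -46.5 kcal/mol at ωB97M-V/def2-TZVP; the shift is -1.3 kcal/mol. Within the class, over 73 counted steps, the shift has a median of -2.1 kcal/mol, eight of ten from -2.7 kcal/mol to -1.2 kcal/mol; this step, one of those counted, lies inside that span. For a further step in this class, take 2.1 kcal/mol off its reaction energy at M06-2X/def2-TZVP to estimate the one at ωB97M-V/def2-TZVP, allowing 0.9 kcal/mol (how far the span above reaches from its median); such a margin covers the move from one level to the other and says nothing of the error left at the second. For this step the rule yields -45.2 kcal/mol less 2.1 kcal/mol, that is -47.3 kcal/mol; the calculation at ωB97M-V/def2-TZVP has -46.5 kcal/mol, 0.8 kcal/mol away, inside the margin.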